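The bonds that have to be made and broken are named by the labels of the reaction `COC(=O)c1ccc(-[c:8]2[n:2][s:5][c:1](=O)[o:9]2)cc1>>COC(=O)c1ccc([C:8]#[N+:2][S-:5])cc1.O=[C:1]=[O:9]`. C8-O9 breaks, and S5-C1 breaks. Neither product shows a bond between two atoms that stand apart in the reactant, so the making of bonds here lies in bond order alone: C8-N2 rises to a triple bond, and C1-O9 rises to a double bond.

What do these changes do to the structure as drawn? The reactant holds a five-membered oxathiazolone ring. Going round it, C8 is joined to N2, N2 to S5, S5 to C1, C1 to O9, and O9 back to C8. C1 carries a carbonyl oxygen outside the ring. C8 carries the aryl group, a benzene ring with a methyl ester group para to that link. Cutting the two ring bonds divides the five ring atoms into two sets. C1 and O9 leave with the carbonyl oxygen, and these three atoms make up carbon dioxide, `O=[C:1]=[O:9]`. C8, N2 and S5 remain on the aryl group as an unbranched chain of three atoms, the nitrile sulfide `COC(=O)c1ccc([C:8]#[N+:2][S-:5])cc1`. The nitrogen-sulfur bond of the ring survives in that chain, and the ester group takes no part in the bond changes. Every atom of the reactant is drawn without a formal charge, whereas the nitrile sulfide is drawn with a positive charge on N2 and a negative charge on S5. Read backwards, the step is an addition that joins O9 to C8 and C1 to S5, so in the forward direction the ring comes apart into these two fragments.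

How high is the saddle point between the ring and the fragments? Energies are electronic, at B3LYP-D3(BJ)/def2-SVP; the barrier is counted from the minimum at the reactant end of the path; each number in a solvent rests on single points at the gas-phase geometries and is set against the gas phase; 0.5 kcal/mol or less counts as about the same. The calculation finds a barrier of 34.1 kcal/mol in the gas phase. In acetonitrile the conductor-like model lowers the barrier by 0.7 kcal/mol and SMD lowers it by 1.2 kcal/mol. In toluene the conductor-like model lowers the barrier by 0.3 kcal/mol and SMD lowers it by 0.7 kcal/mol: the first counts as about the same as in the gas phase. Between the two solvents in the conductor-like model the barrier differs by 0.4 kcal/mol, which counts as about the same. By charge is meant the IAO charge. The labelled atoms are the five ring atoms C8, N2, S5, C1 and O9 as drawn, and at them C8-O9 and S5-C1 break, C8-N2 rises to a triple bond and C1-O9 rises to a double bond. Signs aside, the labelled atoms bear 0.21 e less charge at the transition state than at the reactant end of the path. Take 100 steps computed alike whose labelled atoms bear over 0.10 e less charge, signs aside, at the transition state: acetonitrile in the conductor-like model lowers the barrier in 31 of them, leaves it about the same in 35 and raises it in 34; this step is among the 31 with the lower barrier; in SMD acetonitrile lowers this step's barrier. On the same geometries the more reliable ωB97M-V/def2-TZVP gives this step a gas-phase barrier of 42.1 kcal/mol.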